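Two new carbon-carbon bonds have to form in this step: does one of them come into being ahead of the other, and by how much?

The step as drawn is `O=[C:2]=[C:3](F)F.CC(C)(C)OC[C:1]#[CH:7]>>CC(C)(C)OC[C:1]1=[CH:7][C:3](F)(F)[C:2]1=O`. As drawn, from left to right, this step is a [2+2] cycloaddition of a ketene with an alkyne to a cyclobutenone. Partner A is `O=[C:2]=[C:3](F)F`, which bears C2 and C3, and partner B is `[CH:7]#[C:1]COC(C)(C)C`, which bears C1 and C7.

Reading the drawing, C2 is the carbonyl carbon of partner A, joined by double bonds to oxygen and to C3, and C3 bears two fluorine atoms. In partner B, C7 is the terminal carbon and carries hydrogen, while C1 carries a methylene group linked through oxygen to a tert-butyl group. The new bonds are C3-C7 and C2-C1. The product holds a four-membered ring. As drawn, C3-C2 drops to a single bond, and C1-C7, a triple bond in partner B, stands as a double bond in the product. Three questions stand open. Does C2 or C3 bond to partner B ahead of the other? Which partner gives electrons? What does it cost to bend each partner into shape?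

The transition state speaks to the first of these. By bond order is meant the Wiberg bond order in the IAO basis, by charge the IAO charge, at B3LYP-D3(BJ)/def2-SVP. The optimised saddle point, with a single imaginary frequency of 304i cm-1, has lengths of 2.75 Å for C3-C7 and 1.95 Å for C2-C1 at the transition state. At the other end, the ring has a C2-C1 distance of 1.50 Å at the product end of the path and a C3-C7 distance of 1.51 Å. How far has each bond come? C2-C1 has made 34% of its change in bond order at the transition state, and C3-C7 has made 9% of its change in bond order. The two multiple bonds of the partners stand at a bond order of 1.48 for C3-C2 and a bond order of 2.47 for C1-C7. Along the path C2-C1 changes before C3-C7, and the path runs in two stages through a single transition state, with no minimum between them. What moves in the mode that crosses the saddle? Of the stretching of the two forming bonds in the imaginary mode, C2-C1 makes up 96%. Where does this point lie between the two ends? The two forming bonds have made 21% of their change in bond order on average at the transition state, and the saddle point is early.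

Two pairings of frontier orbitals are open for the flow of electrons, and the gap from the HOMO of partner B to the LUMO of partner A at B3LYP-D3(BJ)/def2-SVP, 4.4 eV, is smaller than the gap from the HOMO of partner A to the LUMO of partner B at B3LYP-D3(BJ)/def2-SVP, 7.3 eV. In the calculation, partner B has given up 0.22 e of charge at the transition state.

The cost of bending each partner comes next, and with it the energies. What follows is electronic energy at ωB97M-V/def2-TZVP on geometries from B3LYP-D3(BJ)/def2-SVP in the gas phase, with each barrier counted from the complex of the two partners, wherever nothing else is named. The electronic distortion energy of partner B at B3LYP-D3(BJ)/def2-SVP in the gas phase, 2.8 kcal/mol, is smaller than that of partner A, 15.0 kcal/mol. Against this cost stands an electronic interaction energy of -16.2 kcal/mol between the two distorted partners at the transition state at B3LYP-D3(BJ)/def2-SVP in the gas phase.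

How high is the step, and where does it end? The climb comes to a barrier that comes to 9.7 kcal/mol above the complex of the two partners, in electronic energy at ωB97M-V/def2-TZVP//B3LYP-D3(BJ)/def2-SVP in the gas phase. The path closes with a -71.6 kcal/mol reaction energy between the minima at the two ends of the path, in electronic energy at ωB97M-V/def2-TZVP//B3LYP-D3(BJ)/def2-SVP in the gas phase.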